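`CS[C:9](=[S:1])[O:7][c:3]1ccccc1-c1ccc(F)cc1`

C3-S1 has to be made and C3-O7 has to be broken, and I read both off the drawn reaction, `CS[C:9](=[S:1])[O:7][c:3]1ccccc1-c1ccc(F)cc1>>CS[C:9]([S:1][c:3]1ccccc1-c1ccc(F)cc1)=[O:7]`. I fix the atoms one at a time. C3 is a ring carbon, and the neighbouring ring carbon carries a fluorophenyl ring. On the left, O7 stands between C3 and C9, and S1 is doubly bonded to C9. On the right, S1 stands between C3 and C9, and O7 is doubly bonded to C9. The methylthio group stays on C9 on both sides. C3-S1 forms and C3-O7 breaks. O7-C9 rises to a double bond. C9-S1 drops to a single bond.

The step drawn here, read from left to right, is a 1,3 shift of an aryl group from oxygen to sulfur in O-aryl thiono compounds.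

That settles the bonds. Now I ask about energy. The saddle point and the minima on both sides were optimised at B3LYP-D3(BJ)/def2-SVP. Every other level here is a single point on those geometries. How high is the barrier? How much does the number differ from level to level? I fix the convention now: unless something else is named, an energy here is an electronic energy at B3LYP-D3(BJ)/def2-SVP in the gas phase and a barrier is counted from the reactant at its lowest located minimum.

I take the shifts one level at a time, and I begin with the level that keeps the same name for its functional part. Set against B3LYP-D3(BJ)/def2-SVP, B3LYP-D3(BJ)/6-31G(d)//B3LYP-D3(BJ)/def2-SVP moves the barrier, counted from the reactant at its lowest located minimum, by 1.0 kcal/mol: the two values count as about the same; both barriers are in electronic energy in the gas phase. I move on to the remaining level, M06-2X/6-311+G(d,p). Set against B3LYP-D3(BJ)/def2-SVP, M06-2X/6-311+G(d,p)//B3LYP-D3(BJ)/def2-SVP raises the barrier, counted from the reactant at its lowest located minimum, by 3.8 kcal/mol; both barriers are in electronic energy in the gas phase.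

Now I want the barriers themselves, in that same order. Level after level on the same structures (the saddle point and the minima on both sides, from B3LYP-D3(BJ)/def2-SVP), the barrier in electronic energy above the reactant at its lowest located minimum in the gas phase reads 40.8 kcal/mol at B3LYP-D3(BJ)/def2-SVP, 39.8 kcal/mol at B3LYP-D3(BJ)/6-31G(d) and 44.6 kcal/mol at M06-2X/6-311+G(d,p).

One question is left. What separates the two ends of the step? I begin at the geometry's own level, with a -12.6 kcal/mol reaction energy at B3LYP-D3(BJ)/def2-SVP in the gas phase, in electronic energy, between the reactant and the product, each at its lowest located minimum. Next I write down a -11.9 kcal/mol reaction energy at B3LYP-D3(BJ)/6-31G(d)//B3LYP-D3(BJ)/def2-SVP in the gas phase, in electronic energy, between the reactant and the product, each at its lowest located minimum. I close with a -12.7 kcal/mol reaction energy at M06-2X/6-311+G(d,p)//B3LYP-D3(BJ)/def2-SVP in the gas phase, in electronic energy, between the reactant and the product, each at its lowest located minimum.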